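The cyanomethyl member: `N#CC[C:7](=[CH2:5])[CH2:6][S:1][C:9]#[N:2]>>N#CC[C:7]([CH2:5][N:2]=[C:9]=[S:1])=[CH2:6]`

The formyl member: `O=C[C:7](=[CH2:5])[CH2:6][S:1][C:9]#[N:2]>>O=C[C:7]([CH2:5][N:2]=[C:9]=[S:1])=[CH2:6]`

The two reactions shown share their class: either one, taken from left to right as drawn, is a [3,3]-sigmatropic rearrangement of an allylic cyanate or thiocyanate to an isocyanate or isothiocyanate.

Same in both: an allylic thiocyanate on the left-hand side, an allylic isothiocyanate on the right-hand side, and identical bond changes, so I only need to write those down once. Left-hand side: S1 is bonded to C6 and C9, C9 is triple-bonded to N2, and C7 is double-bonded to C5 and single-bonded to C6. Right-hand side: N2-C5 is a new bond and S1-C6 is gone. C9-S1 rises to a double bond, and N2-C9 goes from triple to double, giving the chain C5, N2, C9, S1. C6-C7 rises to a double bond and C7-C5 drops to a single bond. The one changed group is the substituent on C7: cyanomethyl in the cyanomethyl member, formyl in the formyl member. On both sides it is attached directly to C7, an atom whose bonds to C5 and C6 change.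

Neither the kind of energy nor the medium changes: each number is an electronic reaction energy in the gas phase; reactants and products keep the structures optimised at B3LYP-D3(BJ)/def2-SVP, at whichever level their energy is computed; a reaction energy is, for both members, the difference between the reactant and the product, each at its lowest located minimum, left-hand side subtracted from right-hand side; a difference of 1.0 kcal/mol or less is too close to call; above that, the lower reaction energy is the more negative or less positive one.

For the reaction energy at M06-2X/def2-TZVP the calculation returns -5.1 kcal/mol for the cyanomethyl member and -3.5 kcal/mol for the formyl member, so that the cyanomethyl member lies 1.6 kcal/mol lower.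

Taken at ωB97M-V/def2-TZVP, the reaction energy is -3.3 kcal/mol in the cyanomethyl member's case and -1.9 kcal/mol in the formyl member's, so that the cyanomethyl member lies 1.4 kcal/mol lower.

The difference, the formyl member's reaction energy less the cyanomethyl member's, is what a formal exchange would cost or give: the formyl member's reaction forwards together with the cyanomethyl member's backwards.

The shifts from M06-2X/def2-TZVP to ωB97M-V/def2-TZVP are +1.8 kcal/mol (the cyanomethyl member) and +1.6 kcal/mol (the formyl member); the difference between the two changes by 0.2 kcal/mol, from +1.6 kcal/mol to +1.4 kcal/mol.

Within the class (206 counted pairs from 148 reactions), 0.4 kcal/mol is the median size of a difference's change, 1.7 kcal/mol that of a reaction energy's shift; in eight pairs out of ten the change is 0.7 kcal/mol or less; for the 148 pairs that can be ranked at M06-2X/def2-TZVP, the ranking at ωB97M-V/def2-TZVP is the same in 142, reversed in none and too close to call in 6; this pair was itself counted.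

On a further pair from this class, the difference at M06-2X/def2-TZVP serves as the estimate at ωB97M-V/def2-TZVP, to within 0.7 kcal/mol eight times out of ten; the lower member stays the lower in 142 of 148 pairs that can be ranked; the 0.4 kcal/mol of a difference compares with 1.7 kcal/mol for a reaction energy on its own: at least double; the accuracy of either level is not what these counts test.

This pair's own difference changes by 0.2 kcal/mol between the two settings, within the rule's 0.7 kcal/mol; the cyanomethyl member stays the lower member, at M06-2X/def2-TZVP and at ωB97M-V/def2-TZVP.

How often such an estimate holds was counted on some computed cases of the class; for further cases it may hold less often.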